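The drawn structures are these: `c1(C(=O)/[CH:1]=[CH:2]/c2cccc(OC)c2OC)ccco1.[CH:3]1C[CH:9]=[CH:7][CH:5]=1>>COc1cccc(c1OC)[C@H:2]1[C@H:1](C(c2occc2)=O)[C@@H:3]2C[C@H:9]1[CH:7]=[CH:5]2`. In the substrate, C1 and C2 are the two alkene carbons. C1 bears the ketone carbonyl, whose other side carries a furan ring, and C2 bears a dimethoxyphenyl ring. In the cyclopentadiene, C3, C5, C7 and C9 are the four alkene carbons, and a methylene group closes the ring between C3 and C9. Two bonds form, C2-C9 and C1-C3. C2-C1, C9-C7 and C5-C3 each drop to a single bond, and C7-C5 becomes double. The methylene group bridges C3 and C9 in the product.

Read left to right, the step is a Diels-Alder reaction.

The forecaster had the drawings, the changing bonds, the method and the questions, and no number. The forecaster reasoned that the ketone polarized the alkene and made C2 the electrophilic end. C2-C9 should therefore run ahead of C1-C3. The aryl ring on C2 was expected to push the other way by donating electron density into the enone. The forecaster judged that this effect would moderate the imbalance and leave its direction intact. The forecaster pictured a single transition state with C2-C9 clearly shorter than C1-C3.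

The forecaster reasoned that the large substrate would bind the cyclopentadiene through stacking contacts, and that part of this attraction would be lost at the transition state. The conjugation across the aryl ring, the alkene and the carbonyl was thought to be partly given up there as well. The disubstituted alkene should be less reactive than a simple vinyl ketone. The furan ring should weaken the ketone somewhat as an acceptor by donating into the carbonyl. The forecaster assumed that no catalyst would be there to stabilize charge separation in the gas phase.

Both geometries and energies were taken from a neural network potential named OrbMol v2. The potential imitates ωB97M-V/def2-TZVPD. A small network taught on similar steps at the potential's target DFT level corrected geometries and energies alike. Gas-phase electronic energy is meant, measured from the complex of both partners. The step as drawn has an activation barrier of 19.1 kcal/mol. The blind guess of 20.0 kcal/mol for the barrier lies 0.9 kcal/mol over the calculated value. The same step carries a -18.1 kcal/mol reaction energy, between the path's two minima. Just one starting arrangement and conformer of the partners was followed.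

Next come the electrons and the bonds. The charges and the Wiberg bond orders were computed with GFN2-xTB. The substrate has taken up electron density at the saddle point, and the cyclopentadiene has given up electron density at the saddle point. The saddle point shows a C2-C1 bond order of 1.40 at the transition state in the alkene unit of the substrate. The ring of the cyclopentadiene contributes a C9-C7 bond order of 1.42, a C7-C5 bond order of 1.40 and a C5-C3 bond order of 1.49. The two new bonds have a C2-C9 bond order of 0.37 and a C1-C3 bond order of 0.26.

The optimised product has a C2-C9 separation of 1.57 Å at the path's end and C1-C3 measuring 1.58 Å at the path's product end. The geometry of the saddle point has C2-C9 of length 2.11 Å at the saddle point. The forecast of 2.10 Å for C2-C9 is 0.01 Å shorter than the calculated value. For the other new bond, the same geometry has C1-C3 measuring 2.30 Å at the saddle point. The forecast of 2.45 Å for C1-C3 is 0.15 Å longer than the calculated value. The carbonyl group on the alkene lies away from the diene (exo), and the other approach is not told here.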